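Which groups sit on the reacting atoms in `[N-:7]=[N+:3]=[O:6].Fc1ccc([C:9]#[CH:4])cc1>>Fc1ccc(-[c:9]2[n:7][n:3][o:6][cH:4]2)cc1`? The alkyne carbon C9 bears the fluorophenyl ring, and C4 bears one hydrogen. In the other molecule, N7 and O6 are the two ends, joined through the central N3. N3 carries a formal positive charge and N7 a formal negative one.

What happens to these atoms? The step drawn here, read from left to right, is a 1,3-dipolar cycloaddition of nitrous oxide to an alkyne. Two bonds form: O6-C4 and N7-C9. The new ring holds C9, N7, N3, O6 and C4.

How high should the barrier be? The forecaster reasoned that this dipole would be a most reluctant partner. Its frontier orbitals should lie far from those of the alkyne. The separated dipole was thought to be very stable. Bending it until both ends reach the alkyne should cost much distortion energy. The forecaster judged that the aryl ring would help little and that the fluorine would tune the electron density only slightly. The forecaster concluded that the barrier should be of the kind that needs heating.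

What should the step release? The forecaster reasoned that trading two pi bonds for two sigma bonds would be strongly favourable. Against that, the forecaster thought the dipole would give up a great deal of stabilization. The forecaster assumed that the new ring would be weakly bonded. The net change should still be clearly exothermic.

Now the calculation. At the saddle point the reacting atoms form a ring of five atoms. Unless the sentence names something else, read every energy as electronic energy at ωB97M-V/def2-TZVP on geometries from B3LYP-D3(BJ)/def2-SVP in the gas phase and every barrier as measured from the separated molecules. The climb to that point is a barrier that comes to 29.9 kcal/mol in electronic energy above the separated molecules at ωB97M-V/def2-TZVP//B3LYP-D3(BJ)/def2-SVP in the gas phase. The blind forecast of 30.0 kcal/mol for the barrier in electronic energy above the separated molecules at ωB97M-V/def2-TZVP//B3LYP-D3(BJ)/def2-SVP in the gas phase proved 0.1 kcal/mol too high, which counts as a hit.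

How far does this barrier move with the method? On the geometries optimised at B3LYP-D3(BJ)/def2-SVP, the saddle point's and those of the minima on both sides, the barrier in electronic energy above the separated molecules in the gas phase comes to 24.4 kcal/mol at B3LYP-D3(BJ)/def2-SVP, 22.6 kcal/mol at B3LYP-D3(BJ)/6-31G(d), 32.9 kcal/mol at ωB97X-D/def2-TZVP and 29.9 kcal/mol at ωB97M-V/def2-TZVP.

Each shift can also be read from the method that supplied the geometries. From B3LYP-D3(BJ)/def2-SVP to B3LYP-D3(BJ)/6-31G(d)//B3LYP-D3(BJ)/def2-SVP the barrier, counted from the separated molecules, falls by 1.8 kcal/mol; both barriers are in electronic energy in the gas phase. From B3LYP-D3(BJ)/def2-SVP to ωB97X-D/def2-TZVP//B3LYP-D3(BJ)/def2-SVP the barrier, counted from the separated molecules, rises by 8.5 kcal/mol; both barriers are in electronic energy in the gas phase.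

Where does the step lead? The path ends with a reaction energy of -42.2 kcal/mol in electronic energy between the minima at the two ends of the path at ωB97M-V/def2-TZVP//B3LYP-D3(BJ)/def2-SVP in the gas phase. The same minima yield a reaction energy of -40.4 kcal/mol in electronic energy between the minima at the two ends of the path at B3LYP-D3(BJ)/def2-SVP in the gas phase. The step has a reaction energy of -44.7 kcal/mol in electronic energy between the separate, relaxed molecules of the two sides at ωB97M-V/def2-TZVP//B3LYP-D3(BJ)/def2-SVP in the gas phase. The blind forecast of -28.0 kcal/mol for the reaction energy in electronic energy between the separate, relaxed molecules of the two sides at ωB97M-V/def2-TZVP//B3LYP-D3(BJ)/def2-SVP in the gas phase proved 16.7 kcal/mol too high.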